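I read the groups before anything else. The methyl case is drawn as `O=C1CC[N+:8](=[CH2:9])[N-:6]1.C[CH:1]=[CH2:2]>>C[C@@H:1]1[N:6]2C(=O)CC[N:8]2[CH2:9][CH2:2]1`. On C1 sits the methyl group. C2, its neighbour in the alkene, is a bare methylene end. The carbamoyl partner is `[CH2:2]=[CH:1]C(N)=O`. Its group stands on C1 as well, and C2 again bears no group. The dipole is `[CH2:9]=[N+:8]1CCC(=O)[N-:6]1` in both cases. Its C9 is a methylene end joined to N8, and its N6 sits next to the ring carbonyl.

Now I fix the bonds. C9-C2 forms. N6-C1 forms. C9-N8 drops to a single bond. C2-C1 drops to a single bond. The one change sits on C1, an atom that gains a bond. I commit to that and move on.

From these structures the forecaster reasoned that the dipole would act as the electron-rich partner. It reasoned that the amide carbonyl would lower the unoccupied orbital of the alkene and strengthen the match with the dipole. The forecaster thought the methyl alkene would be a poor partner with a weak electronic match. It expected the carbamoyl member to have the lower barrier by a clear margin.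

Unless something else is named, barriers are counted from the separated molecules and given in electronic energy, in the gas phase, at ωB97M-V/def2-TZVP//B3LYP-D3(BJ)/def2-SVP. On the order of the two members, the blind forecast that the carbamoyl member would have the lower barrier holds: the barrier in electronic energy above the separated molecules at ωB97M-V/def2-TZVP//B3LYP-D3(BJ)/def2-SVP in the gas phase for the carbamoyl member, 1.1 kcal/mol, is lower than that for the methyl member, 8.3 kcal/mol. The blind forecast of 6.0 kcal/mol for the gap by which the carbamoyl member would lie below the other, both barriers taken in electronic energy above the separated molecules at ωB97M-V/def2-TZVP//B3LYP-D3(BJ)/def2-SVP in the gas phase, came out 1.2 kcal/mol too small, which counts as a hit. For the swap on C1, the barrier in electronic energy above the separated molecules at ωB97M-V/def2-TZVP//B3LYP-D3(BJ)/def2-SVP in the gas phase of the carbamoyl member lies 7.2 kcal/mol below that of the methyl member.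

I turn to the two transition states. In the calculation both are exo, and in the carbamoyl one the carbonyl of that group is s-cis to the reacting C2-C1 double bond. For what comes next, the charges are IAO charges and the bond orders are of Wiberg's kind, in the IAO basis, at B3LYP-D3(BJ)/def2-SVP. I place each saddle point on its path: the transition state is early in both members. Then I check the shared ground. The two members are about the same in the mean share of their change in bond order that the two forming bonds have made, the charge on C9 and the charge on N6, all at the transition state.

The group stands on C1, and I go there. At that atom, the charge on C1 at the transition state of the carbamoyl member, -0.14 e, is more negative than that at the transition state of the methyl member, -0.06 e. For C2, the other alkene carbon, the charge on C2 at the transition state of the carbamoyl member, -0.29 e, is more positive than that at the transition state of the methyl member, -0.32 e. How evenly do the two new bonds change? The synchronicity at the transition state of the methyl member, 0.80, is larger than that at the transition state of the carbamoyl member, 0.74. Where does the step end? The reaction energy in electronic energy between the separate, relaxed molecules of the two sides at ωB97M-V/def2-TZVP//B3LYP-D3(BJ)/def2-SVP in the gas phase for the carbamoyl member, -49.5 kcal/mol, is lower than that for the methyl member, -46.7 kcal/mol. Last, I set the two barriers side by side at the geometry's own level: the barrier in electronic energy above the separated molecules at B3LYP-D3(BJ)/def2-SVP in the gas phase for the methyl member, 3.5 kcal/mol, is higher than that for the carbamoyl member, -4.9 kcal/mol.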